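Question: for the step `C[c:2]1[n:3][n:4][cH:6][n:11][n:7]1.O=[N+]([O-])[CH:1]=[CH2:5]>>C[C@@:2]12[N:3]=[N:4][C@@H:6]([N:11]=[N:7]1)[C@H:1]([N+](=O)[O-])[CH2:5]2`, how high is the barrier, how long are the two forming bonds at the transition state, and where on the path does that transition state lie?

The forecaster thought that the ring of four nitrogens and two carbons would be the electron-poor component and would want an electron-rich alkene. The step drawn here, read from left to right, is a Diels-Alder reaction of an azine with an alkene. Partner A is `C[c:2]1[n:3][n:4][cH:6][n:11][n:7]1`, which bears C2, N3, N4, C6, N7 and N11, and partner B is `[CH2:5]=[CH:1][N+](=O)[O-]`, which bears C1 and C5. Two bonds form, C2-C5 and C6-C1, and N3-N4 and N7-N11 each rise to a double bond, while C5-C1 and the four C-N bonds of the ring each drop to a single bond. The nitro group stands on C1 and the methyl group on C2.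

The forecaster reasoned that the nitro group would pull electron density away from the double bond, so it concluded that the electronic match would be poor. In the forecaster's view the barrier would stand noticeably above that of an alkene bearing donors. The forecaster argued that the barrier should still be reachable because the ring would be strongly activated and the step strongly downhill. The forecaster reasoned that the nitro group could absorb negative charge, so C2-C5 should form first and leave C1 carbanion-like. The methyl group on C2 was thought to offset this only in part. The forecaster expected C2-C5 to be the shorter forming bond at the transition state and C6-C1 the longer one. The forecaster pictured a ring that would be partly disrupted and an alkene that would be partly pyramidalized. It judged that forming bonds of those lengths would mean a central transition state.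

Now the calculation. The saddle point has a single imaginary frequency of 484i cm-1. Its optimised structure has C2-C5 measuring 2.11 Å at the transition state. The forecast of 2.18 Å for C2-C5 is 0.07 Å longer than the calculated value and counts as a hit. The second forming bond comes next, with C6-C1 measuring 2.13 Å. The forecast of 2.38 Å for C6-C1 is 0.25 Å longer than the calculated value. The path ends with C2-C5 measuring 1.56 Å at the product end of the path and C6-C1 measuring 1.55 Å.

Lengths alone leave the electronic picture open, so bond orders come in here. Bond orders are Wiberg bond orders in the IAO basis and charges are IAO charges, at B3LYP-D3(BJ)/def2-SVP. The forming bonds show C2-C5 with a bond order of 0.39 at the transition state and C6-C1 with a bond order of 0.36. Inside the ring of partner A the computed structure has N7-N11 with a bond order of 1.62 and N3-N4 with a bond order of 1.62. Partner B shows C5-C1 with a bond order of 1.47. The two forming bonds have made 40% of their change in bond order on average. The saddle point has a synchronicity of 0.97 at the transition state. As for its place on the path, the blind forecast that the transition state would be central does not hold: this is an early transition state. Read from end to end, along the path the bonds change in one stage.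

The energies remain. Unless something else is named, an energy here is an electronic energy with zero-point energy at ωB97M-V/def2-TZVP on geometries from B3LYP-D3(BJ)/def2-SVP in the gas phase, and a barrier is counted from the separated molecules. The whole step comes with a -19.7 kcal/mol reaction energy in electronic energy with zero-point energy between the separate, relaxed molecules of the two sides at ωB97M-V/def2-TZVP//B3LYP-D3(BJ)/def2-SVP in the gas phase. Among the frontier orbitals of the two molecules, the gap from the HOMO of partner A to the LUMO of partner B at B3LYP-D3(BJ)/def2-SVP, 3.8 eV, is smaller than the gap from the HOMO of partner B to the LUMO of partner A at B3LYP-D3(BJ)/def2-SVP, 5.2 eV. Splitting the climb into distortion and interaction, the 19.8 kcal/mol of electronic energy to distort partner A, the 9.4 kcal/mol of electronic energy to distort partner B and the electronic interaction energy of -17.6 kcal/mol between them add up to the barrier of 11.6 kcal/mol in electronic energy above the separated molecules at B3LYP-D3(BJ)/def2-SVP in the gas phase. Returning to the climb itself across the functionals, the barrier in electronic energy with zero-point energy above the separated molecules in the gas phase, always with the saddle point and the minima on both sides as optimised at B3LYP-D3(BJ)/def2-SVP, comes to 13.5 kcal/mol at B3LYP-D3(BJ)/def2-SVP, 13.1 kcal/mol at M06-2X/6-31G(d), 17.0 kcal/mol at M06-2X/def2-TZVP, 20.3 kcal/mol at ωB97X-D/def2-TZVP and 17.5 kcal/mol at ωB97M-V/def2-TZVP. The blind forecast of 22.0 kcal/mol for the barrier in electronic energy with zero-point energy above the separated molecules at ωB97M-V/def2-TZVP//B3LYP-D3(BJ)/def2-SVP in the gas phase lies 4.5 kcal/mol over the calculated value.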